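Which bonds have to be made and which have to be broken on the way across `Cl[C@H:6]1[CH:3]=[CH:7][CH2:8]1>>Cl/[CH:6]=[CH:3]\[CH:7]=[CH2:8]`? As drawn, from left to right, this step is an electrocyclic ring opening of a cyclobutene. Let us go through the answer label by label. One bond breaks, and that is C6-C8, the ring bond between the carbon with the chlorine and the methylene carbon. And how many bonds form between atoms that had no bond at all? None: the other three pairs that change, C6-C3, C7-C8 and C3-C7, are already bonded on the left.

What do you have on the left, then? A cyclobutene, a four-membered carbon ring made up of C6, C3, C7 and C8, with C3-C7 as its double bond. What sits at the reacting atoms? C6 bears the chlorine and one hydrogen, and it is drawn as a stereocentre with a defined configuration. C3 and C7 bear one hydrogen each, and C8 bears two. The chlorine is the one substituent in the whole molecule. Nothing joins and nothing leaves, so reactant and product are isomers.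

Now the three bonds that stay. C6-C3, drawn single on the left, rises to a double bond. C7-C8, also drawn single, rises to a double bond. C3-C7 drops to a single bond. What you have on the right is a diene, an open chain of four carbons with no ring left. What is new at its ends? C6 is now a doubly bonded chain end with its chlorine and one hydrogen, and it is no stereocentre any more. C8 is a methylene end. The chlorine and C7 are drawn on the same side of the new double bond at C6-C3.

Both barriers count from the reactant at its lowest located minimum, at B3LYP-D3(BJ)/def2-SVP, with geometries and harmonic frequencies of that level, as an ideal gas at 298.15 K and 1 atm; in this class one molecule passes through the saddle point. A Gibbs free energy of activation adds to the electronic barrier the changes in zero-point energy, thermal enthalpy and, times minus the temperature, entropy. In electronic energy 44.3 kcal/mol, in free energy 42.3 kcal/mol: this reaction's correction comes to -2.0 kcal/mol. Four in five of 208 counted reactions of the class show a correction from -2.5 kcal/mol to -1.3 kcal/mol, median -1.8 kcal/mol; here it lies inside that range. What to try on a further reaction of the class: take off 1.8 kcal/mol, allow a margin of 0.7 kcal/mol; at least four cases in five stayed inside that. Here: 42.5 kcal/mol with the median correction, 42.3 kcal/mol by the calculation: 0.2 kcal/mol apart, inside the margin.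

How often such an estimate holds was counted on some computed cases of the class; for further cases it may hold less often.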